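`O=[C:1]=[CH2:8].C[Si](C)(C)C=[C:2]=[O:4]`

Two bonds have to be made in this case, C8-C2 and C1-O4, and neither partner loses a bond outright. What gives way is multiplicity: C8-C1 drops to a single bond, and C2-O4 drops to a single bond. The atoms belong to two ketenes. In the parent molecule, `O=[C:1]=[CH2:8]`, C1 is the central carbon, bearing its oxygen, and C8 is the methylene end. In the silylated partner, `C[Si](C)(C)C=[C:2]=[O:4]`, C2 is the central carbon and O4 is its oxygen, while the trimethylsilyl group stands on the carbon next to C2. That carbon and the silicon are absent from the list of changing bonds.

The step drawn here, read from left to right, is a [2+2] cycloaddition of two ketenes to a 4-alkylidene beta-lactone (the diketene type).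

The product, `C[Si](C)(C)/C=[C:2]1/[CH2:8][C:1](=O)[O:4]1`, carries a four-membered ring. Going around that ring one meets C2, C8, C1 and O4, and then C2 again. Each partner brings two ring atoms: C8 and C1 from the parent, C2 and O4 from the silylated molecule. C8 remains a methylene group, now lying inside the ring. C1 keeps its own oxygen as a carbonyl group, and C2 keeps its double bond to the silyl-bearing carbon outside the ring. Read from the labels, then, one new bond joins carbon to carbon and the other joins carbon to oxygen.

The drawings leave several matters open. Where along the path does the transition state lie? How high is the barrier? And do the two new bonds form in a single movement, or does one precede the other?

The level is B3LYP-D3(BJ)/def2-SVP in the gas phase and the energies are given in electronic energy, unless something else is named; a barrier is counted from the complex of the two partners. By bond order is meant the Wiberg bond order in the IAO basis, by charge the IAO charge.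

The two distances between the partners are the thing to watch, beginning with a point near the start of the stretch. In the calculation, at 2% of the stretch of the path in which the bonds change the electronic energy at B3LYP-D3(BJ)/def2-SVP in the gas phase is 13.6 kcal/mol above the complex of the two partners, with C8-C2 at 2.38 Å (bond order 0.10), C1-O4 at 2.72 Å (0.02).

The next place to look is the saddle point itself. The transition state comes at 43% of the stretch of the path in which the bonds change, and judged by how far the bond changes have come, the transition state is central. The climb to it comes out as a barrier of 29.2 kcal/mol in electronic energy above the complex of the two partners at B3LYP-D3(BJ)/def2-SVP in the gas phase. Right beside it stands a barrier of 29.4 kcal/mol in electronic energy above the complex of the two partners at ωB97M-V/def2-TZVP//B3LYP-D3(BJ)/def2-SVP in the gas phase.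

Which of the two new bonds has come further at that saddle point? At the transition state, C8-C2 is further along than C1-O4.

That leaves the question of sequence over the whole path. Along the path the bonds change in one stage. As for the order, along the path C8-C2 changes before C1-O4. The position of each bond on the stretch can be given separately. C8-C2 reaches half of its change at 33% of the stretch of the path in which the bonds change, and C1-O4 reaches half of its change at 68% of that stretch.

The last place to look lies beyond the saddle point, and the same two distances are again what there is to read. On the computed path, at 74% of the stretch of the path in which the bonds change the electronic energy at B3LYP-D3(BJ)/def2-SVP in the gas phase is 14.9 kcal/mol above the complex of the two partners, with C8-C2 at 1.53 Å (bond order 0.93), C1-O4 at 1.82 Å (0.58).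

The point at 74% of that stretch is not the path's end: its energy stands 32.3 kcal/mol above the minimum at the product end of the path. The calculation gives a reaction energy in electronic energy between the minima at the two ends of the path at B3LYP-D3(BJ)/def2-SVP in the gas phase that comes to -17.4 kcal/mol.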